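Notes on `[c:4]1c(c(cc(c1OC[CH:1]=[CH2:6])OC)[C@@H]1[C@@H](C)c2cc(ccc2O1)Br)Br>>c1c(c2OC[C@@H:1]([CH2:6])[c:4]2c(c1[C@@H]1[C@@H](C)c2c(ccc(c2)Br)O1)Br)OC`, beginning with the groups around the reacting atoms. C4 is an aromatic carbon with a free valence and no substituent. One ring neighbour of C4 bears bromine, and the other bears the oxygen of the allyl ether. A methoxy group sits on the next ring carbon beyond that oxygen-bearing one. On the far side of the bromine-bearing carbon is the second ring system, an oxygen heterocycle with a bromine of its own. In the allyl group, a methylene joins the ether oxygen to C1, the inner alkene carbon, and C6 is the terminal alkene carbon.

What happens here is an attack of an aryl radical on an allyl group that closes a five-membered ring.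

C1-C4 forms, and C6-C1 becomes a single bond. In the product, C6 is a terminal methylene carrying the free valence.

How close are C1 and C4 at the transition state? And how much has the double bond C6-C1 changed there? The transition state has C1-C4 at 2.37 Å at the saddle, with a C6-C1 distance of 1.34 Å at the saddle point. For comparison, the computation returns C6-C1 of length 1.32 Å in the path's first minimum and C6-C1 measuring 1.48 Å at the product end of the path. The new ring bond shows C1-C4 measuring 1.52 Å at the product end of the path.

How high does the barrier lie, and where does the step finish? For the energies, counting starts at the path's first minimum, in gas-phase free energy (Grimme's treatment of low modes, 298 K, 1 atm). The energies and coordinates stem from OrbMol v2 (a neural network potential). This ring closure has a barrier of 1.9 kcal/mol. The calculation then places the step at a reaction energy of -34.3 kcal/mol from one end of the path to the other. A single starting conformer lies behind the barrier. The potential was fitted to ωB97M-V in def2-TZVPD.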